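`Clc1ccc(-c2ncccc2[CH:6]=[O:8])c(Cl)c1.[FeH2:3]<-1<-2(<-[C-]#[O+])<-[NH:1](CC[P]1(C)C)CC[P:5]2(C)C`

Begin with the groups that sit next to the metal, here Fe3: `Clc1ccc(-c2ncccc2[CH:6]=[O:8])c(Cl)c1.[FeH2:3]<-1<-2(<-[C-]#[O+])<-[NH:1](CC[P]1(C)C)CC[P:5]2(C)C>>[FeH+:3]<-1<-2(<-[NH:1](CC[P]1(C)C)CC[P:5]2(C)C)<-[C-]#[O+].Clc1ccc(-c2ncccc2[CH2:6][O-:8])c(Cl)c1`. The ligands on Fe3 at the start include carbon monoxide and an amine pincer with two dimethylphosphino arms. In the drawing an arrow marks a bond for which the ligand gives both electrons. You also find H3a and H3b bonded to Fe3 and H1 bonded to N1. The partner is an aldehyde on a pyridine ring that also carries a dichlorophenyl group, with C6 bonded to O8. At the start the two drawn molecules lie together as a single complex. What changes? As drawn, C6-H3b forms, and Fe3-H3b breaks. What happens here is the shift of a hydride from a pincer complex of iron to a carbonyl group, as far as the ion pair. In the drawing Fe3 ends with a plus charge and O8 with a minus charge. Behind the structures and energies stands a neural network potential, OrbMol v2. The complex was taken as a singlet throughout. This is one step of the cycle, from a complex treated as formed. Now keep the labels in view and follow a forecaster through the drawing.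

The forecaster was given the drawing, the kind of step, the method and a note on the starting form, and no number. The forecaster judged the iron electron-rich, pushed by H3a, by the basic phosphino arms and by the amine, with carbon monoxide alone drawing density back, and reasoned that H3b would leave easily, all the more if it lay opposite H3a. It took C6 for a good electrophile, activated by the pyridine ring and the electron-poor dichlorophenyl group. It thought H1 would hold O8, guide the carbonyl into place and pull the saddle down as charge gathered on O8, while the aryl twist cost little beside the small methyl groups. Charge separation in the gas phase struck it as the main cost, yet H1 and the attraction to the cationic iron, helped by the remaining hydride, seemed likely to keep the alkoxide tight, which pointed to a mildly uphill ion pair. An endothermic step, it concluded, placed the saddle somewhat past the midpoint, with the forming bond still long and Fe3-H3b only moderately stretched.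

OrbMol v2 approximates ωB97M-V/def2-TZVPD; a small network trained at this level on like steps corrected its electronic energies. Now for the energies: how tall is the climb? Barriers are counted from the starting minimum, in gas-phase electronic energy. The step crosses a barrier that comes to 1.3 kcal/mol. Just one starting arrangement and conformer of the partners was followed. The forecast of 10.0 kcal/mol for the barrier came out 8.7 kcal/mol too high. And where does it finish? The step ends 4.2 kcal/mol below its start, and the guess for the end minus the start, 5.0 kcal/mol, proved 9.2 kcal/mol too high. In one direction, forward or back, the barrier lies near the error of the method. Zero-point energy is not part of the electronic energies, while a hydrogen moves in this step.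

What does the saddle point look like? C6-H3b is 1.69 Å at the transition state. For C6-H3b in the transition structure the forecast stood at 1.55 Å, 0.14 Å too short. At the saddle point Fe3-H3b reads 1.62 Å. For Fe3-H3b in the transition structure the guess came to 1.72 Å, 0.10 Å too long. At the saddle point O8···H1 comes to 1.81 Å, and N1-H1 stands at 1.03 Å at the transition state. O8-C6 measures 1.24 Å at the saddle point. Fe3-H3a comes to 1.56 Å at the transition state. Fe3-N1 is 2.07 Å in the transition state, and Fe3-P5 is 2.18 Å in the transition state. No bond lengths are given for the start and the end, as too few were checked. What remains once the hydrogen has crossed? At the end H1 is still on N1 and holds O8, and the two ions lie together as a pair. At the end H3b still bridges to Fe3, a contact that is not drawn.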